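`C/[N:1]=[C:8](\C)[N:9]=[CH2:2]`

Student: If I quote a barrier for this ring closure, how high is it at each of the levels used?

Tutor: Look at the ring of atoms in which the bonds change. At the saddle point the reacting atoms N1, C8, N9 and C2 form a ring of four. The whole step is `C/[N:1]=[C:8](\C)[N:9]=[CH2:2]>>C[N:1]1[CH2:2][N:9]=[C:8]1C`. In the open chain `C/[N:1]=[C:8](\C)[N:9]=[CH2:2]`, N1 carries a methyl group and is doubly bonded to C8. C8 carries a methyl group of its own and is singly bonded to N9. N9 in turn is doubly bonded to the methylene carbon C2. The two ends of this chain, N1 and C2, have no bond between them in the reactant.

In the product `C[N:1]1[CH2:2][N:9]=[C:8]1C` they do: C2-N1 forms. The other three bonds of the chain trade places as drawn. C2-N9 drops to a single bond, C8-N9 rises to a double bond, and C8-N1 drops to a single bond. No atom leaves and none arrives; one molecule goes in and one comes out.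

The saddle point and the minima on both sides of it were optimised at B3LYP-D3(BJ)/def2-SVP in the gas phase. Every other level is a single point on those geometries. That leaves three things open. How high is the climb at the geometry's own level? What does each of the other levels give? Where does the product lie relative to the open chain?

A convention is needed before any energy: energies are given in electronic energy at B3LYP-D3(BJ)/def2-SVP in the gas phase, unless something else is named, and a barrier is counted from the minimum at the reactant end of the path.

For the climb, the calculation gives a 33.5 kcal/mol barrier in electronic energy above the minimum at the reactant end of the path at B3LYP-D3(BJ)/def2-SVP in the gas phase. Leaving the dispersion term aside, it gives a 33.2 kcal/mol barrier in electronic energy above the minimum at the reactant end of the path at B3LYP/def2-SVP//B3LYP-D3(BJ)/def2-SVP in the gas phase. The third level in the set yields a 34.0 kcal/mol barrier in electronic energy above the minimum at the reactant end of the path at ωB97M-V/def2-TZVP//B3LYP-D3(BJ)/def2-SVP in the gas phase.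

Now the product end of the path, in the same order of levels. The calculation gives a reaction energy of 7.0 kcal/mol in electronic energy between the minima at the two ends of the path at B3LYP-D3(BJ)/def2-SVP in the gas phase. Next comes a reaction energy of 6.6 kcal/mol in electronic energy between the minima at the two ends of the path at B3LYP/def2-SVP//B3LYP-D3(BJ)/def2-SVP in the gas phase. The third value is a reaction energy of 4.9 kcal/mol in electronic energy between the minima at the two ends of the path at ωB97M-V/def2-TZVP//B3LYP-D3(BJ)/def2-SVP in the gas phase.

Finally the shifts of the barrier. According to the calculation, at B3LYP-D3(BJ)/def2-SVP, in electronic energy, the D3(BJ) dispersion term moves the barrier, counted from the minimum at the reactant end of the path, by 0.3 kcal/mol, which counts as about the same. As for the third level, set against B3LYP-D3(BJ)/def2-SVP, ωB97M-V/def2-TZVP//B3LYP-D3(BJ)/def2-SVP moves the barrier, counted from the minimum at the reactant end of the path, by 0.5 kcal/mol, which counts as about the same, both in electronic energy in the gas phase.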